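Study notes on one step, so I can find it again: `C/[CH:8]=[N+:1](/C)[O-:4].C/[CH:5]=[CH:2]/C(F)(F)F>>C[C@@H:8]1[N:1](C)[O:4][C@@H:2](C(F)(F)F)[C@@H:5]1C`. Start with the drawing. In the first partner, C8 carries a methyl group and a hydrogen and is double-bonded to N1. N1 carries a second methyl group and O4, with a formal plus on N1 and a formal minus on O4. In the second partner, C5 carries a methyl group, C2 carries the trifluoromethyl group, and the two share a double bond. So every carbon that has to bond already has a substituent on it. The step drawn here, read from left to right, is a 1,3-dipolar cycloaddition of a nitrone to an alkene. Two bonds form, C8-C5 and O4-C2, and a ring of five atoms closes through C8, N1, O4, C2 and C5. C8-N1 drops to a single bond, and C5-C2 drops to a single bond.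

How high is the climb, from the structures alone? The forecaster reasoned that the trifluoromethyl group would lower the empty orbital of the alkene. That should make the alkene a better partner for the nitrone and pull the barrier down. The forecaster expected the substituents at the bonding carbons to push the barrier up. The methyl group on C8 was thought to add to that cost. A blind estimate would come from weighing these two pulls against each other.

For the overall energy, the forecaster reasoned that two pi bonds would be traded for two new sigma bonds. The forecaster expected that trade to release energy. The substituted ring carbons and the weak nitrogen-oxygen single bond left in the ring should temper the release.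

One convention before any energy: unless the sentence names something else, read every energy as electronic energy at ωB97M-V/def2-TZVP on geometries from B3LYP-D3(BJ)/def2-SVP in the gas phase and every barrier as measured from the separated molecules. For the saddle point, the calculation gives a barrier of 17.8 kcal/mol at ωB97M-V/def2-TZVP//B3LYP-D3(BJ)/def2-SVP in the gas phase, in electronic energy, above the separated molecules. The blind forecast of 18.0 kcal/mol for the barrier in electronic energy above the separated molecules at ωB97M-V/def2-TZVP//B3LYP-D3(BJ)/def2-SVP in the gas phase lies 0.2 kcal/mol over the calculated value and counts as a hit.

Next come the kinds of energy, one at a time, all for the same saddle point. Zero-point energy is the vibrational energy that a molecule keeps even in its lowest vibrational state. Switching it on gives a barrier of 19.7 kcal/mol at ωB97M-V/def2-TZVP//B3LYP-D3(BJ)/def2-SVP in the gas phase, in electronic energy with zero-point energy, above the separated molecules. At B3LYP-D3(BJ)/def2-SVP in the gas phase, electronic energy with zero-point energy in place of electronic energy raises the barrier, counted from the separated molecules, by 1.9 kcal/mol. Enthalpy comes in as a barrier of 18.8 kcal/mol at ωB97M-V/def2-TZVP//B3LYP-D3(BJ)/def2-SVP in the gas phase, in enthalpy, above the separated molecules. At B3LYP-D3(BJ)/def2-SVP in the gas phase, enthalpy in place of electronic energy moves the barrier, counted from the separated molecules, by 1.0 kcal/mol: the two values count as about the same. The free energy picture starts from a barrier of 33.6 kcal/mol at ωB97M-V/def2-TZVP//B3LYP-D3(BJ)/def2-SVP in the gas phase, in free energy (harmonic, 1 atm), above the separated molecules. At B3LYP-D3(BJ)/def2-SVP in the gas phase, free energy (harmonic, 1 atm) in place of electronic energy raises the barrier, counted from the separated molecules, by 15.8 kcal/mol. Swapping the treatment of the low modes gives a barrier of 33.9 kcal/mol at ωB97M-V/def2-TZVP//B3LYP-D3(BJ)/def2-SVP in the gas phase, in free energy (low modes after Grimme, 1 atm), above the separated molecules. At B3LYP-D3(BJ)/def2-SVP in the gas phase, free energy (low modes after Grimme, 1 atm) in place of electronic energy raises the barrier, counted from the separated molecules, by 16.1 kcal/mol. Changing the standard state leaves me with a barrier of 31.7 kcal/mol at ωB97M-V/def2-TZVP//B3LYP-D3(BJ)/def2-SVP in the gas phase, in free energy (harmonic, 1 M), above the separated molecules. The same change on the Grimme treatment gives a barrier of 32.0 kcal/mol at ωB97M-V/def2-TZVP//B3LYP-D3(BJ)/def2-SVP in the gas phase, in free energy (low modes after Grimme, 1 M), above the separated molecules.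

Last, where the step leads. The path ends at a -24.7 kcal/mol reaction energy at ωB97M-V/def2-TZVP//B3LYP-D3(BJ)/def2-SVP in the gas phase, in electronic energy, between the minima at the two ends of the path. The geometry method shows a -18.5 kcal/mol reaction energy at B3LYP-D3(BJ)/def2-SVP in the gas phase, in electronic energy, between the minima at the two ends of the path. The two sides also show a -31.8 kcal/mol reaction energy at ωB97M-V/def2-TZVP//B3LYP-D3(BJ)/def2-SVP in the gas phase, in electronic energy, between the separate, relaxed molecules of the two sides. On that quantity, the blind forecast of -29.0 kcal/mol for the reaction energy in electronic energy between the separate, relaxed molecules of the two sides at ωB97M-V/def2-TZVP//B3LYP-D3(BJ)/def2-SVP in the gas phase lies 2.8 kcal/mol over the calculated value.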